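Can you show me the ways these two molecules can join, and how high the barrier is on each way?

Let us begin with what every path shares: the same two starting structures, the diene `Br[C:1]([CH:5]=[CH2:8])=[CH2:6]` and its partner `CC/[CH:3]=[N:2]/C`. In the diene, C1 carries the bromine, C1 is doubly bonded to C6, and C5 is doubly bonded to C8. In the partner, C3 carries the ethyl group, N2 carries the methyl group, and a double bond joins the two atoms.

What differs is which end of the diene meets which end of the partner. In the meta pairing, `Br[C:1]([CH:5]=[CH2:8])=[CH2:6].CC/[CH:3]=[N:2]/C>>CC[C@@H:3]1[CH2:6][C:1](Br)=[CH:5][CH2:8][N:2]1C`, C6-C3 forms and C8-N2 forms. The ring of the product runs C3, C6, C1, C5, C8, N2, six atoms in all, as in `CC[C@@H:3]1[CH2:6][C:1](Br)=[CH:5][CH2:8][N:2]1C`, and the carbon with the bromine is joined through C6 to C3. In the para pairing, `Br[C:1]([CH:5]=[CH2:8])=[CH2:6].CC/[CH:3]=[N:2]/C>>CC[C@H:3]1[CH2:8][CH:5]=[C:1](Br)[CH2:6][N:2]1C`, C8-C3 forms and C6-N2 forms. This ring also has six atoms, as in `CC[C@H:3]1[CH2:8][CH:5]=[C:1](Br)[CH2:6][N:2]1C`, but now the carbon with the bromine is joined through C6 to N2. In both pairings C3-N2 drops to a single bond, C6-C1 drops to a single bond, C5-C8 drops to a single bond, and C1-C5 rises to a double bond.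

Each pairing then goes by two names, exo and endo, with the ethyl group as the reference. The bonds stay the same under both names. That leaves four paths: exo meta, endo meta, exo para and endo para.

Three questions are open. How far have the new bonds come at each transition state? How high is each barrier? And what sets the transition states apart?

To speak of progress, note that the bond orders are of Wiberg's kind, in the IAO basis, at B3LYP-D3(BJ)/def2-SVP. Take the exo meta path to begin with. The reacting atoms form a ring of six atoms at its transition state. The optimised structure has 2.51 Å for C6-C3 and 1.91 Å for C8-N2 at the transition state of the exo meta path, and the two forming bonds have made 37% of their change in bond order on average. The endo meta path, with the same two bonds in the making, shows 2.26 Å for C6-C3 and 2.02 Å for C8-N2 at the transition state of the endo meta path, and the two forming bonds have made 40% of their change in bond order on average. Turning to the other pairing, the exo para path comes to 2.56 Å for C8-C3 and 1.89 Å for C6-N2 at the transition state of the exo para path, and the two forming bonds have made 36% of their change in bond order on average. The endo para path, in its turn, has 2.24 Å for C8-C3 and 2.02 Å for C6-N2 at the transition state of the endo para path, and the two forming bonds have made 40% of their change in bond order on average.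

Now to the barriers. Unless something else is named, barriers are counted from the separated molecules and given in electronic energy, in the gas phase, at ωB97M-V/def2-TZVP//B3LYP-D3(BJ)/def2-SVP. For the four paths, in rising order of the barrier in electronic energy above the separated molecules at ωB97M-V/def2-TZVP//B3LYP-D3(BJ)/def2-SVP in the gas phase: the exo meta path, 22.7 kcal/mol, and the exo para path, 23.5 kcal/mol, about the same; the endo meta path, 25.3 kcal/mol; the endo para path, 26.6 kcal/mol.

Look at the two exo paths side by side. The barrier in electronic energy above the separated molecules at ωB97M-V/def2-TZVP//B3LYP-D3(BJ)/def2-SVP in the gas phase of the exo meta path and that of the exo para path lie 0.8 kcal/mol apart, which counts as about the same. In the calculation, the exo meta path and the exo para path lie too close to name a winner. Set beside the endo meta path, the barrier in electronic energy above the separated molecules at ωB97M-V/def2-TZVP//B3LYP-D3(BJ)/def2-SVP in the gas phase of the exo meta path lies 2.6 kcal/mol below that of the endo meta path. Set beside the endo para path, the barrier in electronic energy above the separated molecules at ωB97M-V/def2-TZVP//B3LYP-D3(BJ)/def2-SVP in the gas phase of the exo meta path lies 3.9 kcal/mol below that of the endo para path. Across all four paths the calculation finds a range of 3.9 kcal/mol between the lowest and the highest value of the barrier in electronic energy above the separated molecules at ωB97M-V/def2-TZVP//B3LYP-D3(BJ)/def2-SVP in the gas phase in the series.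

What, then, sets the transition states apart? Begin with how evenly the two new bonds have come along on each path. In rising order of the synchronicity at the transition state: the exo para path, 0.63, and the exo meta path, 0.68, about the same; the endo para path, 0.89, and the endo meta path, 0.90, about the same.

On the exo paths, which new bond has come further? At the transition state of the exo meta path, C8-N2 is further along than C6-C3, and at the transition state of the exo para path, C8-C3 is less advanced than C6-N2.

Where along its path does each transition state stand? For the meta pairing, the transition state of the exo meta path is early, and the transition state of the endo meta path is early. For the para pairing, the transition state of the exo para path is early, and the transition state of the endo para path is central.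

One question remains: how do the two sides of the reaction compare on each path? In rising order of the reaction energy in electronic energy between the separate, relaxed molecules of the two sides at ωB97M-V/def2-TZVP//B3LYP-D3(BJ)/def2-SVP in the gas phase: the endo para path, -34.1 kcal/mol, and the exo para path, -34.1 kcal/mol, and the endo meta path, -34.0 kcal/mol, and the exo meta path, -34.0 kcal/mol, about the same.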